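Read the labels in `[CH:4]#[N+:1][CH2-:6].COC(OC)[CH:3]=[C:2](C)C>>COC(OC)[C@@H:3]1[CH:4]=[N:1][CH2:6][C:2]1(C)C`: C4-C3 and C6-C2 are the two bonds to make, C3-C2 drops to a single bond, C4-N1 drops to a double bond, and no atom loses a bonded partner. In `[CH:4]#[N+:1][CH2-:6]` the chain runs C4, N1, C6: C4 carries one hydrogen and is triply bonded to N1, N1 has the formal plus charge, and C6, a methylene end, has the formal minus charge. In `COC([CH:3]=[C:2](C)C)OC` the double bond joins C3, which carries one hydrogen and the carbon with the two methoxy groups, to C2, which carries two methyl groups. Join C4 to C3 and C6 to C2, and the chain and the double bond close into `COC(OC)[C@@H:3]1[CH:4]=[N:1][CH2:6][C:2]1(C)C`, a five-membered ring of C3, C4, N1, C6 and C2 with both methyl groups still on C2.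

As drawn, from left to right, this step is a 1,3-dipolar cycloaddition of a nitrile ylide to an alkene.

Note to self on the structures: the saddle point and the minima on both sides were optimised at B3LYP-D3(BJ)/def2-SVP, and every other level below is a single point on those same structures. Three things are open. How high is the saddle point above the two molecules? How large is the reaction energy? And what do both numbers come to at other levels once the structures stay put?

The level is B3LYP-D3(BJ)/def2-SVP in the gas phase, the energies are given in electronic energy and a barrier is counted from the separated molecules, unless something else is named.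

For the optimised saddle point, the calculation gives a barrier of 7.1 kcal/mol above the separated molecules, in electronic energy at B3LYP-D3(BJ)/def2-SVP in the gas phase. The whole step comes out with a -67.9 kcal/mol reaction energy between the separate, relaxed molecules of the two sides, in electronic energy at B3LYP-D3(BJ)/def2-SVP in the gas phase.

Now the other levels, one at a time: two other basis sets with the same functional, then another functional with the same basis set. What does the barrier come to with B3LYP-D3(BJ)/6-31G(d)? The single point on those structures yields a barrier of 6.0 kcal/mol above the separated molecules, in electronic energy at B3LYP-D3(BJ)/6-31G(d)//B3LYP-D3(BJ)/def2-SVP in the gas phase. The same single point returns a -70.8 kcal/mol reaction energy between the separate, relaxed molecules of the two sides, in electronic energy at B3LYP-D3(BJ)/6-31G(d)//B3LYP-D3(BJ)/def2-SVP in the gas phase. With B3LYP-D3(BJ)/def2-SVP as the reference, B3LYP-D3(BJ)/6-31G(d)//B3LYP-D3(BJ)/def2-SVP gives a barrier, counted from the separated molecules, that is 1.1 kcal/mol lower, in electronic energy in the gas phase.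

Next basis set, same structures, same two questions. This time the saddle point carries a barrier of 9.3 kcal/mol above the separated molecules, in electronic energy at B3LYP-D3(BJ)/def2-TZVP//B3LYP-D3(BJ)/def2-SVP in the gas phase. The step as a whole comes to a -62.5 kcal/mol reaction energy between the separate, relaxed molecules of the two sides, in electronic energy at B3LYP-D3(BJ)/def2-TZVP//B3LYP-D3(BJ)/def2-SVP in the gas phase. With B3LYP-D3(BJ)/def2-SVP as the reference, B3LYP-D3(BJ)/def2-TZVP//B3LYP-D3(BJ)/def2-SVP gives a barrier, counted from the separated molecules, that is 2.2 kcal/mol higher, in electronic energy in the gas phase.

The remaining level changes the functional, and the atoms stay exactly where the optimisation left them. The single point there gives a barrier of 9.6 kcal/mol above the separated molecules, in electronic energy at ωB97X-D/def2-SVP//B3LYP-D3(BJ)/def2-SVP in the gas phase. Beside it stands a -77.3 kcal/mol reaction energy between the separate, relaxed molecules of the two sides, in electronic energy at ωB97X-D/def2-SVP//B3LYP-D3(BJ)/def2-SVP in the gas phase. With B3LYP-D3(BJ)/def2-SVP as the reference, ωB97X-D/def2-SVP//B3LYP-D3(BJ)/def2-SVP gives a barrier, counted from the separated molecules, that is 2.5 kcal/mol higher, in electronic energy in the gas phase. Outside that comparison, ωB97M-V/def2-TZVP, which benchmarks usually find more accurate, gives this step a reaction energy of -74.7 kcal/mol on the same geometries. ωB97M-V/def2-TZVP also gives this step a barrier of 10.0 kcal/mol, though there it is not clearly the better level.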